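In `CO/[CH:9]=[CH:1]/[CH:3]=[CH:10]\[CH:4]=[CH:6]/[CH2:11]C(F)(F)F>>CO[CH2:9]\[CH:1]=[CH:3]/[CH:10]=[CH:4]\[CH:6]=[CH:11]\C(F)(F)F`, one bond has to be made, H11-C9, and one has to be broken, H11-C11. As drawn, from left to right, this step is a [1,7]-sigmatropic hydrogen shift.

What is the reactant? It is an open chain of carbon atoms in which three double bonds alternate with single bonds. The seven reacting carbons run in the sequence C9, C1, C3, C10, C4, C6, C11. The double bonds lie between C9 and C1, between C3 and C10, and between C4 and C6. The one between C9 and C1 is drawn trans, and the other two are drawn cis.

What sits at the two ends of this stretch? C9 carries one hydrogen and, through its oxygen, the methoxy group. C11 is a saturated carbon: it carries H11, a second hydrogen and the trifluoromethyl group, and a single bond joins it to C6.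

Where does H11 stand? It is on C11 in the reactant and on C9 in the product, and the five carbons C1, C3, C10, C4 and C6 lie between these two atoms along the chain.

What becomes of the carbon skeleton? The sequence of its atoms stays as it is, and no carbon-carbon bond forms or breaks. C1-C9 drops to a single bond, C3-C10 drops to a single bond, and C4-C6 drops to a single bond. C1-C3 rises to a double bond, C4-C10 rises to a double bond, and C6-C11 rises to a double bond.

What is new in the product? C9 is now a methylene carbon between the methoxy oxygen and C1, with the former H11 as its second hydrogen. C11 now carries one hydrogen and the trifluoromethyl group, and its double bond to C6 is drawn trans. The double bonds between C1 and C3 and between C4 and C10 are drawn cis.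

B3LYP-D3(BJ)/def2-SVP, gas phase, for energies, geometries and harmonic frequencies alike; in this class one molecule passes through the saddle point, and both barriers count from the reactant at its lowest located minimum.

The energy that vibrations keep at absolute zero, the zero-point energy, differs between starting point and saddle point: that difference is added.

A correction of -3.4 kcal/mol leads from 26.5 kcal/mol in electronic energy to 23.1 kcal/mol with zero-point energy.

333 reactions of the class are counted: their median correction is -2.6 kcal/mol, and four of five run from -3.0 kcal/mol to -2.2 kcal/mol.

Taking 2.6 kcal/mol off the electronic barrier of each of these reactions gave the one with zero-point energy to within 0.4 kcal/mol in at least four cases in five: the margin to keep.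

What the median correction gives here, 23.9 kcal/mol, misses the computed 23.1 kcal/mol by 0.8 kcal/mol: outside the margin.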